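The forecaster thought first of a sigmatropic shift in an allyl vinyl ether. I start where it started, at the drawing: `C/[CH:5]=[CH:1]/[CH2:9][O:7]/[CH:8]=[CH:2]/Br`. O7 joins C9 on the allyl side to C8 on the vinyl side. C2 carries the bromine. C5 carries the methyl group. The bonds that change are given. C2-C5 forms. O7-C9 breaks. C8-O7 rises to a double bond, and so does C9-C1. C2-C8 drops to a single bond, and so does C1-C5. The product is `C[C@@H:5]([CH:1]=[CH2:9])[C@@H:2](Br)[CH:8]=[O:7]`, an aldehyde with a terminal alkene.

Now the forecaster's reasoning, step by step. The forecaster reasoned that the bond changes would be strongly coupled in a cyclic array and that charge would hardly build up. It reasoned that delocalization around the ring should ease the stretching of the oxygen-carbon bond. The forecaster expected the methyl group to resist the closing of the new carbon-carbon bond somewhat. The forecaster thought the bromine would make its carbon a weaker nucleophile, yet it thought the bromine could steady a developing partial charge next to it. The barrier should then lie in the usual range for this kind of shift, leaning upward. On geometry, the forecaster argued that the end groups would push the saddle point toward bond breaking. The ether bond should be stretched considerably, and the new bond should still be long. By the extent of both changes, the forecaster judged that the saddle point would be central.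

I move on to the calculation. The reacting atoms form a ring of six in a chair. I take the new bond before anything else. The optimised saddle point has C2-C5 measuring 2.40 Å at the transition state. On that distance, the forecast of 2.30 Å for C2-C5 came out 0.10 Å too short, which counts as a hit. Next the ether bond. It starts with O7-C9 measuring 1.43 Å at the reactant end of the path, and the saddle point shows O7-C9 measuring 2.00 Å at the transition state. The forecast of 1.95 Å for O7-C9 came out 0.05 Å too short, which counts as a hit.

How far have the bonds come? A convention is needed here: charges are IAO charges and bond orders are Wiberg bond orders in the IAO basis, at B3LYP-D3(BJ)/def2-SVP. On that scale, C2-C5 stands at 29% of its change in bond order at the transition state. For the other bond, O7-C9 stands at 60% of its change in bond order. I also note that the two forming and breaking bonds have made 44% of their change in bond order on average. Where the saddle point sits on the path: the blind forecast that the transition state would be central holds: the transition state is central.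

Only the height is left. One more convention: energies are given in free energy (harmonic, 1 M) at ωB97M-V/def2-TZVP//B3LYP-D3(BJ)/def2-SVP in the gas phase, unless something else is named, and a barrier is counted from the reactant at its lowest located minimum. The calculation arrives at a barrier in free energy (harmonic, 1 M) above the reactant at its lowest located minimum at ωB97M-V/def2-TZVP//B3LYP-D3(BJ)/def2-SVP in the gas phase that comes to 29.5 kcal/mol. For this height, the blind forecast of 28.5 kcal/mol for the barrier in free energy (harmonic, 1 M) above the reactant at its lowest located minimum at ωB97M-V/def2-TZVP//B3LYP-D3(BJ)/def2-SVP in the gas phase came out 1.0 kcal/mol too low, which counts as a hit.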